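`CC(=O)/[CH:8]=[N+:5](/C)[O-:3].C[C:1](C)=[CH:7]CC#N`

The dipole carries an acetyl group on C8 and a methyl group on N5, and the alkene carries two methyl groups on C1 and a cyanomethyl group on C7: `CC(=O)/[CH:8]=[N+:5](/C)[O-:3].C[C:1](C)=[CH:7]CC#N>>CC(=O)[C@H:8]1[N:5](C)[O:3][C:1](C)(C)[C@H:7]1CC#N`. The step drawn here, read from left to right, is a 1,3-dipolar cycloaddition of a nitrone to an alkene. On the left, N5 bears the formal positive charge and O3 the formal negative one. In the drawn product, C8-C7 and O3-C1 are new bonds, so C8, N5, O3, C1 and C7 make up a ring of five atoms. C8-N5 drops to a single bond, and C7-C1 drops to a single bond. The transition state under discussion is exo, with the acetyl carbonyl group s-trans to the reacting C8-N5 double bond.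

The forecaster reasoned that the acetyl group on C8 would lower the empty orbital of the dipole. It thought that the alkene would be electron-rich and that this pairing would give a favourable orbital match. The forecaster judged that the two methyl groups on C1 would hinder the forming bond to O3 and add to the barrier. For the overall change, the forecaster reasoned that exchanging the carbon-carbon pi bond and the pi system of the dipole for two new sigma bonds should release energy. It also expected the product to pay for its quaternary carbon beside oxygen and for the lost conjugation of the acetyl group.

For what follows, the level is ωB97M-V/def2-TZVP//B3LYP-D3(BJ)/def2-SVP in the gas phase, the energies are given in electronic energy and a barrier is counted from the separated molecules, unless something else is named. The calculation finds a 13.8 kcal/mol barrier at ωB97M-V/def2-TZVP//B3LYP-D3(BJ)/def2-SVP in the gas phase, in electronic energy, above the separated molecules. The blind forecast of 16.0 kcal/mol for the barrier in electronic energy above the separated molecules at ωB97M-V/def2-TZVP//B3LYP-D3(BJ)/def2-SVP in the gas phase proved 2.2 kcal/mol too high.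

That figure is one of several for the same saddle point. Zero-point energy comes in first, with a 14.9 kcal/mol barrier at ωB97M-V/def2-TZVP//B3LYP-D3(BJ)/def2-SVP in the gas phase, in electronic energy with zero-point energy, above the separated molecules. Enthalpy comes next, with a 14.3 kcal/mol barrier at ωB97M-V/def2-TZVP//B3LYP-D3(BJ)/def2-SVP in the gas phase, in enthalpy, above the separated molecules. Free energy brings a 29.0 kcal/mol barrier at ωB97M-V/def2-TZVP//B3LYP-D3(BJ)/def2-SVP in the gas phase, in free energy (harmonic, 1 atm), above the separated molecules. The Grimme treatment of low modes gives a 29.3 kcal/mol barrier at ωB97M-V/def2-TZVP//B3LYP-D3(BJ)/def2-SVP in the gas phase, in free energy (low modes after Grimme, 1 atm), above the separated molecules. A standard state names the reference at which each species in a free energy is counted, and for dissolved species that reference is a fixed concentration rather than a fixed gas pressure. The concentration standard yields a 27.1 kcal/mol barrier at ωB97M-V/def2-TZVP//B3LYP-D3(BJ)/def2-SVP in the gas phase, in free energy (harmonic, 1 M), above the separated molecules. Its counterpart with the Grimme treatment is a 27.4 kcal/mol barrier at ωB97M-V/def2-TZVP//B3LYP-D3(BJ)/def2-SVP in the gas phase, in free energy (low modes after Grimme, 1 M), above the separated molecules.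

The structures can also stay as they are while the method changes. Keeping the structures of the saddle point and of the minima on both sides as B3LYP-D3(BJ)/def2-SVP gave them, the barrier in electronic energy above the separated molecules in the gas phase is 8.6 kcal/mol at B3LYP-D3(BJ)/def2-SVP, 9.0 kcal/mol at B3LYP-D3(BJ)/6-31G(d), 15.1 kcal/mol at M06-2X/def2-TZVP, 11.1 kcal/mol at ωB97X-D/def2-SVP and 13.8 kcal/mol at ωB97M-V/def2-TZVP. Set against the level of the geometries, from B3LYP-D3(BJ)/def2-SVP to B3LYP-D3(BJ)/6-31G(d)//B3LYP-D3(BJ)/def2-SVP the barrier, counted from the separated molecules, moves by 0.4 kcal/mol: the two values count as about the same; both barriers are in electronic energy in the gas phase. From B3LYP-D3(BJ)/def2-SVP to ωB97X-D/def2-SVP//B3LYP-D3(BJ)/def2-SVP the barrier, counted from the separated molecules, rises by 2.5 kcal/mol; both barriers are in electronic energy in the gas phase. From B3LYP-D3(BJ)/def2-SVP to M06-2X/def2-TZVP//B3LYP-D3(BJ)/def2-SVP the barrier, counted from the separated molecules, rises by 6.5 kcal/mol; both barriers are in electronic energy in the gas phase.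

The step leads to the ring. The two sides show a reaction energy of -35.1 kcal/mol at ωB97M-V/def2-TZVP//B3LYP-D3(BJ)/def2-SVP in the gas phase, in electronic energy, between the separate, relaxed molecules of the two sides. The blind forecast of -28.0 kcal/mol for the reaction energy in electronic energy between the separate, relaxed molecules of the two sides at ωB97M-V/def2-TZVP//B3LYP-D3(BJ)/def2-SVP in the gas phase proved 7.1 kcal/mol too high. The path ends with a reaction energy of -28.1 kcal/mol at ωB97M-V/def2-TZVP//B3LYP-D3(BJ)/def2-SVP in the gas phase, in electronic energy, between the minima at the two ends of the path. The same minima carry a reaction energy of -20.0 kcal/mol at B3LYP-D3(BJ)/def2-SVP in the gas phase, in electronic energy, between the minima at the two ends of the path.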